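`CS[C:9](=[S:3])[O:4][c:7]1ccccc1-c1cccc(C#N)c1>>CS[C:9]([S:3][c:7]1ccccc1-c1cccc(C#N)c1)=[O:4]`

`CS[C:9](=[S:3])[O:4][c:7]1ccccc1-c1ccc(Br)cc1>>CS[C:9]([S:3][c:7]1ccccc1-c1ccc(Br)cc1)=[O:4]`

The two reactions shown share their class: either one, taken from left to right as drawn, is a 1,3 shift of an aryl group from oxygen to sulfur in O-aryl thiono compounds.

The single change between the two members is one substituent on the outer phenyl ring: a cyano group in the 3-cyanophenyl member, a bromine atom in the 4-bromophenyl member. On the left-hand side of both reactions, the inner benzene ring is bonded through its carbon C7 to O4, and O4 is bonded to C9. C9 carries S3 through a double bond and a methylsulfanyl group through a single bond. The ring carbon next to C7 holds the outer phenyl ring. On the right-hand side of both reactions, C7 is bonded to S3, S3 is bonded to C9, and C9 carries O4 through a double bond. Comparing the two sides, C7-S3 is a new bond and C7-O4 is lost. O4-C9 rises to a double bond, and C9-S3 drops to a single bond. The changed group has the same place on both sides. It stands on no atom whose bonds change and on no neighbour of such an atom. In the 3-cyanophenyl member, the cyano group is meta to the bond joining the two rings; in the 4-bromophenyl member, the bromine atom is para to that bond. The joining bond starts at the ring carbon next to C7.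

The reaction energies compared are electronic ones, for the gas phase; reaction energies are ranked with their signs, the more negative being the lower, and not ranked at 1.0 kcal/mol or less apart; reactants and products keep the structures optimised at B3LYP-D3(BJ)/def2-SVP, at whichever level their energy is computed; a reaction energy is, for both members, the difference between the reactant and the product, each at its lowest located minimum, left-hand side subtracted from right-hand side.

The 3-cyanophenyl member's reaction energy at M06-2X/def2-TZVP amounts to -11.2 kcal/mol, the 4-bromophenyl member's to -12.4 kcal/mol: a difference of 1.2 kcal/mol, and the 4-bromophenyl member lies lower.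

The reaction energies at ωB97M-V/def2-TZVP are -13.0 kcal/mol (the 3-cyanophenyl member) and -13.8 kcal/mol (the 4-bromophenyl member): too close to call, the difference being 0.8 kcal/mol.

On paper, the 4-bromophenyl member's reaction forwards and the 3-cyanophenyl member's backwards add up to an exchange, whose energy is the 4-bromophenyl member's reaction energy less the 3-cyanophenyl member's.

As the level changes, the 3-cyanophenyl member's reaction energy shifts by -1.8 kcal/mol, the 4-bromophenyl member's by -1.4 kcal/mol; the difference between the two changes by 0.4 kcal/mol, from -1.2 kcal/mol to -0.8 kcal/mol.

From 145 reactions of this class 160 pairs were formed and counted: signs aside, the median is 1.3 kcal/mol for a reaction energy's shift and 0.1 kcal/mol for a difference's change, and 0.2 kcal/mol bounds the change in eight pairs out of ten; 52 pairs can be ranked at M06-2X/def2-TZVP, and at ωB97M-V/def2-TZVP the ranking is unchanged in 50, reversed in none and lost, as too close, in 2; the pairs counted for the class include this pair.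

Given a further pair from this class, take the difference as it stands at M06-2X/def2-TZVP and use that value at ωB97M-V/def2-TZVP: eight pairs out of ten stay within 0.2 kcal/mol; the lower member stays the lower in 50 of 52 pairs that can be ranked; one reaction energy alone shifts by 1.3 kcal/mol in the median, at least double the 0.1 kcal/mol of a difference; what is measured is the change of level, not the error of either level.

This pair: a change of 0.4 kcal/mol in the difference, outside the 0.2 kcal/mol that covers eight pairs in ten; the ranking that can be given at M06-2X/def2-TZVP, with the 4-bromophenyl member lower, is too close to call at ωB97M-V/def2-TZVP.

How often such an estimate holds was counted on some computed cases of the class; for further cases it may hold less often.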